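I start with what is drawn. The diene is `C=C/C=C/SC`, labelled `CS/[CH:9]=[CH:2]/[CH:8]=[CH2:7]`. The chain runs C9, C2, C8, C7. A methylthio group stands on C9, and C7 is a bare methylene end. The second molecule is `C=CC(=O)OC`, labelled `COC(=O)[CH:4]=[CH2:1]`. Its ester group stands on C4, and C1 is a methylene end.

Two ends have to meet two ends, so I see two ways to close a ring. I take the ortho pairing: C7-C1 and C9-C4 form, as in `CS/[CH:9]=[CH:2]/[CH:8]=[CH2:7].COC(=O)[CH:4]=[CH2:1]>>COC(=O)[C@H:4]1[C@@H:9](SC)[CH:2]=[CH:8][CH2:7][CH2:1]1`. The carbon with the methylthio group and the carbon with the ester group become neighbours. Now the meta pairing: C7-C4 and C9-C1 form, as in `CS/[CH:9]=[CH:2]/[CH:8]=[CH2:7].COC(=O)[CH:4]=[CH2:1]>>COC(=O)[C@H:4]1[CH2:7][CH:8]=[CH:2][C@@H:9](SC)[CH2:1]1`. Here C1 stands between those two carbons in the new ring. Either way, two bonds form. C8-C2 rises to a double bond. C7-C8, C2-C9 and C1-C4 drop to single bonds.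

Each pairing comes as endo and as exo, which makes four paths. The endo ortho path leads to `COC(=O)[C@@H]1CCC=C[C@@H]1SC`. The exo ortho path leads to `COC(=O)[C@@H]1CCC=C[C@H]1SC`. The endo meta path leads to `COC(=O)[C@H]1CC=C[C@@H](SC)C1`. The exo meta path leads to `COC(=O)[C@H]1CC=C[C@H](SC)C1`. At the transition state of each path the reacting atoms form a ring of six atoms, and the diene is s-cis.

What would the structures alone suggest? The forecaster reasoned that the methylthio group would raise the electron density at C7. It reasoned that the ester group would make C1 the carbon with the larger orbital coefficient. The forecaster reasoned that joining C7 to C1 and C9 to C4 would match large with large. The forecaster expected that both ortho paths would lie below both meta paths. The forecaster argued that the ester carbonyl would gain a stabilizing overlap with C2 and C8 in the endo arrangement. It thought that the exo arrangement would lack this contact. The forecaster expected that the barriers would rise from endo ortho through exo ortho and endo meta to exo meta.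

Now the four barriers. Unless something else is named, an energy here is an electronic energy at ωB97M-V/def2-TZVP on geometries from B3LYP-D3(BJ)/def2-SVP in the gas phase, and a barrier is counted from the separated molecules. The blind forecast that the barriers would rise in the order the endo ortho path, the exo ortho path, the endo meta path and the exo meta path holds as far as the calculation tells them apart: in rising order of the barrier in electronic energy above the separated molecules at ωB97M-V/def2-TZVP//B3LYP-D3(BJ)/def2-SVP in the gas phase: the endo ortho path, 14.8 kcal/mol, and the exo ortho path, 15.4 kcal/mol, about the same; the endo meta path, 16.8 kcal/mol, and the exo meta path, 17.0 kcal/mol, about the same.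

I take the two ortho paths next. The barrier in electronic energy above the separated molecules at ωB97M-V/def2-TZVP//B3LYP-D3(BJ)/def2-SVP in the gas phase of the exo ortho path and that of the endo ortho path lie 0.6 kcal/mol apart, which counts as about the same. The endo ortho path and the exo ortho path lie too close to name a winner. Across the two endo paths, the barrier in electronic energy above the separated molecules at ωB97M-V/def2-TZVP//B3LYP-D3(BJ)/def2-SVP in the gas phase of the endo ortho path lies 2.0 kcal/mol below that of the endo meta path. The series as a whole spans a range of 2.2 kcal/mol between the lowest and the highest value of the barrier in electronic energy above the separated molecules at ωB97M-V/def2-TZVP//B3LYP-D3(BJ)/def2-SVP in the gas phase in the series.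

Now the transition states. The bond orders are of Wiberg's kind, in the IAO basis and the charges are IAO charges, at B3LYP-D3(BJ)/def2-SVP. How far have the bonds come? The transition state is early in all four paths. I go through the ortho pairing: on average the two forming bonds stand at 35% of their change in bond order at the transition state of the endo ortho path, and on average the two forming bonds stand at 35% of their change in bond order at the transition state of the exo ortho path. Then the meta pairing: on average the two forming bonds stand at 37% of their change in bond order at the transition state of the endo meta path, and on average the two forming bonds stand at 37% of their change in bond order at the transition state of the exo meta path.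

Do the two forming bonds keep pace with each other? In rising order of the synchronicity at the transition state: the endo ortho path, 0.59, and the exo ortho path, 0.60, about the same; the exo meta path, 0.88, and the endo meta path, 0.90, about the same. I look at the ortho bonds one path at a time. At the transition state of the endo ortho path, C9-C4 is less advanced than C7-C1. At the transition state of the exo ortho path, C9-C4 is less advanced than C7-C1.

What about the product side of each path? In rising order of the reaction energy in electronic energy between the separate, relaxed molecules of the two sides at ωB97M-V/def2-TZVP//B3LYP-D3(BJ)/def2-SVP in the gas phase: the exo ortho path, -46.2 kcal/mol, and the exo meta path, -46.1 kcal/mol, and the endo ortho path, -45.9 kcal/mol, and the endo meta path, -45.6 kcal/mol, about the same.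

One more look at the four barriers. For the endo ortho path I write down a barrier on the endo ortho path of 6.8 kcal/mol in electronic energy above the separated molecules at B3LYP-D3(BJ)/def2-SVP in the gas phase. Beside it I put a barrier on the exo ortho path of 7.4 kcal/mol in electronic energy above the separated molecules at B3LYP-D3(BJ)/def2-SVP in the gas phase. The meta pairing has a barrier on the endo meta path of 10.3 kcal/mol in electronic energy above the separated molecules at B3LYP-D3(BJ)/def2-SVP in the gas phase. Next comes a barrier on the exo meta path of 10.8 kcal/mol in electronic energy above the separated molecules at B3LYP-D3(BJ)/def2-SVP in the gas phase.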